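Look at the two molecules before anything else. The diene is `Cl[c:5]1[cH:3][cH:2][cH:8]o1`, a five-membered ring with one oxygen; C5 carries the chlorine, C8 carries a hydrogen, and both stand next to the ring oxygen. The partner is `C[N:7]=[O:1]`, with a methyl group on N7 and a double bond to O1. What has to happen? C8-N7 forms and C5-O1 forms, C2-C3 rises to a double bond, and N7-O1 drops to a single bond. At the saddle point the reacting atoms make a ring of six atoms, in the exo shape, and the product is `C[N:7]1[O:1][C@:5]2(Cl)[CH:3]=[CH:2][C@H:8]1O2`, in which the old ring oxygen bridges C5 and C8.

How high would you put the climb from the drawings alone? The forecaster reasoned that the double bond between nitrogen and oxygen is weak and easily turned into a single bond, so the intrinsic barrier should be low. The forecaster argued that the five-membered ring must give up its cyclic stabilisation, which should push the barrier up and take away from the energy released. The forecaster thought that the two oxygens beside the chlorine on C5 would steady the product somewhat.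

Now you need a convention: barriers are counted from the separated molecules; unless something else is named they are given in electronic energy, in the gas phase, at ωB97M-V/def2-TZVP//B3LYP-D3(BJ)/def2-SVP. For this saddle point the calculation gives a barrier of 22.3 kcal/mol in electronic energy above the separated molecules at ωB97M-V/def2-TZVP//B3LYP-D3(BJ)/def2-SVP in the gas phase. On the height of the climb, the blind forecast of 16.0 kcal/mol for the barrier in electronic energy above the separated molecules at ωB97M-V/def2-TZVP//B3LYP-D3(BJ)/def2-SVP in the gas phase came out 6.3 kcal/mol too low. The two sides of the equation are linked by a reaction energy in electronic energy between the separate, relaxed molecules of the two sides at ωB97M-V/def2-TZVP//B3LYP-D3(BJ)/def2-SVP in the gas phase that comes to -8.8 kcal/mol. The blind forecast of -14.0 kcal/mol for the reaction energy in electronic energy between the separate, relaxed molecules of the two sides at ωB97M-V/def2-TZVP//B3LYP-D3(BJ)/def2-SVP in the gas phase came out 5.2 kcal/mol too low.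

Is that number the barrier? It is one of several for the same saddle point. Take the kinds of energy in turn: going from electronic energy to electronic energy with zero-point energy at B3LYP-D3(BJ)/def2-SVP in the gas phase raises the barrier, counted from the separated molecules, by 1.9 kcal/mol. Next, going from electronic energy to enthalpy at B3LYP-D3(BJ)/def2-SVP in the gas phase moves the barrier, counted from the separated molecules, by 0.9 kcal/mol, which counts as about the same. Then comes the free energy: going from electronic energy to free energy (harmonic, 1 atm) at B3LYP-D3(BJ)/def2-SVP in the gas phase raises the barrier, counted from the separated molecules, by 14.8 kcal/mol. The standard state of a free energy for dissolved species is a fixed reference concentration of each species, in place of the fixed reference pressure used for a gas.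

What do other levels say on the same geometries? Side by side, the barrier in electronic energy above the separated molecules in the gas phase, always with the saddle point and the minima on both sides as optimised at B3LYP-D3(BJ)/def2-SVP, comes to 15.7 kcal/mol at B3LYP-D3(BJ)/def2-SVP, 20.8 kcal/mol at B3LYP/6-31G(d), 20.2 kcal/mol at ωB97X-D/def2-SVP and 22.3 kcal/mol at ωB97M-V/def2-TZVP. Against the geometry's own level, going from B3LYP-D3(BJ)/def2-SVP to B3LYP/6-31G(d)//B3LYP-D3(BJ)/def2-SVP, in electronic energy in the gas phase, raises the barrier, counted from the separated molecules, by 5.0 kcal/mol, and going from B3LYP-D3(BJ)/def2-SVP to ωB97X-D/def2-SVP//B3LYP-D3(BJ)/def2-SVP, in electronic energy in the gas phase, raises the barrier, counted from the separated molecules, by 4.5 kcal/mol. With the low modes and the standard state both treated, you arrive at a barrier of 35.3 kcal/mol in free energy (low modes after Grimme, 1 M) above the separated molecules at ωB97M-V/def2-TZVP//B3LYP-D3(BJ)/def2-SVP in the gas phase.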